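`CC(C)[N:8]=[N+:3]=[N-:9].C[C:4]#[CH:6]>>CC(C)[n:8]1[n:3][n:9][cH:6][c:4]1C`

`N#Cc1cccc([N:8]=[N+:3]=[N-:9])c1.C[C:4]#[CH:6]>>C[c:4]1[n:8](-c2cccc(C#N)c2)[n:3][n:9][cH:6]1`

Each of the two reactions drawn here, read from left to right, is a 1,3-dipolar cycloaddition of an azide to an alkyne.

Same in both: the alkyne is propyne, `[CH:6]#[C:4]C`, with a methyl group on C4 and a hydrogen on the terminal carbon C6. The azide is a row of three nitrogens: N8 carries the substituent, N3 is the central atom with the formal plus charge, and N9 is the terminal atom with the formal minus charge. Two bonds form in each reaction, N8-C4 and N9-C6. No bond is drawn as breaking: N8, N3 and N9 stay linked in a row, C4 stays linked to C6, and all of these links end up in the new ring.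

The one change is the group on N8, an atom that gains a bond, so the changed group sits directly on a reacting atom. In the isopropyl member, N8 is bonded to a saturated carbon carrying two methyl groups. In the 3-cyanophenyl member, N8 is bonded to a benzene ring carbon, and the cyano group stands meta to that carbon, further off from the reacting atoms.

Each product is a triazole, a ring of the five atoms N8, N3, N9, C6 and C4, with the methyl group on C4 next to the substituted N8: `Cc1cnnn1C(C)C` from the isopropyl member and `Cc1cnnn1-c1cccc(C#N)c1` from the 3-cyanophenyl member.

All barriers here come from one level, B3LYP-D3(BJ)/def2-SVP, in the gas phase; for either member a barrier is the height above the separated molecules; two barriers that lie 1.0 kcal/mol or less apart count as too close to call; both kinds of energy rest on the geometries computed at B3LYP-D3(BJ)/def2-SVP, and the harmonic frequencies are computed there too; zero-point-corrected means that the zero-point energy of the harmonic vibrations is added to the electronic energy.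

The isopropyl member comes to a barrier of 14.8 kcal/mol in electronic energy, the 3-cyanophenyl member to one of 13.7 kcal/mol: the two lie 1.1 kcal/mol apart, and the 3-cyanophenyl member has the lower barrier.

In the zero-point-corrected energy, the isopropyl member has a barrier of 15.8 kcal/mol and the 3-cyanophenyl member one of 14.6 kcal/mol: the 3-cyanophenyl member has the lower one, by 1.2 kcal/mol.

The barriers move by +1.0 kcal/mol for the isopropyl member and by +0.9 kcal/mol for the 3-cyanophenyl member between electronic energy and the zero-point-corrected energy; the 3-cyanophenyl member's barrier less the isopropyl member's makes a gap of -1.1 kcal/mol before the change and of -1.2 kcal/mol after, a move of 0.1 kcal/mol.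

Taking the counted pairs of the class together, 420 pairs of 327 reactions, a barrier's move has a median size of 0.7 kcal/mol, a gap's move one of 0.1 kcal/mol, and eight of ten gaps move by no more than 0.2 kcal/mol; the order that is called in electronic energy, in 226 pairs, stands in the zero-point-corrected energy in 208, is turned round in none and is too close to call in 18; this pair is among those counted.

As for a further pair of this class, the gap in the zero-point-corrected energy is usually found within 0.2 kcal/mol of the gap in electronic energy; the barriers themselves move at least twice as far: 0.7 kcal/mol in the median against 0.1 kcal/mol; none of these numbers says how accurate the harmonic treatment is.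

With 0.1 kcal/mol, the move of this pair's gap lies within the 0.2 kcal/mol that eight of ten keep; the 3-cyanophenyl member has the lower barrier in electronic energy and in the zero-point-corrected energy alike: the order holds.

How often such an estimate holds was counted on some computed cases of the class; for further cases it may hold less often.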